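You begin with the drawing, `CC[S@:4](=O)c1cccc(F)c1.C[C:5](=[O:1])[O:6][OH:8]>>CC[S@:4](=O)(c1cccc(F)c1)=[O:8].C[C:5]([OH:1])=[O:6]`, and with what sits on or next to the reacting atoms. What does S4 carry in `CC[S@:4](=O)c1cccc(F)c1`? It carries an ethyl group, a benzene ring with a fluorine meta to S4, and one oxygen on a double bond. And the partner, `C[C:5](=[O:1])[O:6][OH:8]`? C5 bears a methyl group, O1 by a double bond and O6 by a single bond; O6 is joined to O8, and O8 carries H8.

The step drawn here, read from left to right, is an oxidation of a sulfoxide to a sulfone by a peracid. The barrier is computed for the neutral sulfoxide and the neutral peracid in the gas phase, so it gives no rate, and this step alone does not show how a sulfoxide compares with its sulfide.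

Which bonds change? Compare the two sides and you find that two bonds form and two break. S4-O8 forms, and this gives the sulfur its new oxygen. O8-O6 breaks, which parts the oxygen-oxygen link of the peracid. O8-H8 breaks as well, and H8-O1 forms, which moves the hydrogen from one end of the peracid to the other, onto the oxygen that was double-bonded to C5. What happens at C5 itself? Its two oxygens trade roles: C5-O1 drops to a single bond, and O6-C5 rises to a double bond.

What is new in the products? In `CC[S@:4](=O)(c1cccc(F)c1)=[O:8]`, S4 bears two oxygens by double bonds, and O8 is bound to S4 alone. The other product, `C[C:5]([OH:1])=[O:6]`, is acetic acid: O1 is now its hydroxyl oxygen and O6 its carbonyl oxygen.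

In this class two molecules meet at the saddle point; level, geometries and harmonic frequencies: B3LYP-D3(BJ)/def2-SVP; ideal gases, 298.15 K, 1 atm each; barriers count from the separated molecules. To the electronic barrier are added the changes in zero-point energy and thermal enthalpy and the entropy term, which is minus the temperature times the change in entropy. This step's barrier is 5.5 kcal/mol in electronic energy and 16.4 kcal/mol in free energy: a correction of +10.9 kcal/mol. Taken alone the entropy term amounts to +10.9 kcal/mol; joining two freely moving molecules into one unit at the saddle point trades translation and rotation for vibration. Four in five of 53 counted steps of the class show a correction from +10.4 kcal/mol to +11.7 kcal/mol, median +11.0 kcal/mol; this step's correction lies inside that range. To estimate a further step of this class, add 11.0 kcal/mol to its electronic barrier and expect to be within 0.7 kcal/mol, as for at least four in five counted steps. Here: 5.5 kcal/mol plus 11.0 kcal/mol makes 16.5 kcal/mol, against 16.4 kcal/mol computed: 0.1 kcal/mol apart, inside the margin.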